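`C/[C:6]([CH3:3])=[C:5](\c1ccccc1)[CH:1]=[O:9]`

A phenyl group and a carbonyl group sit on C5 in `C/[C:6]([CH3:3])=[C:5](\c1ccccc1)[CH:1]=[O:9]>>C[C:6](=[CH2:3])/[C:5](c1ccccc1)=[CH:1]\[OH:9]`, and two methyl groups sit on C6, one of them being the C3 group that holds H3. C1 is the carbon of the carbonyl group, and O9 is its oxygen. The chain of atoms runs from C3 through C6, C5 and C1 to O9. As drawn, H3-C3 breaks and H3-O9 forms. C3-C6 rises to a double bond and C5-C1 rises to a double bond, whereas C6-C5 drops to a single bond and C1-O9 drops to a single bond.

The step drawn here, read from left to right, is a [1,5] sigmatropic shift of hydrogen from a methyl group, cis to the carbonyl group, to the oxygen of an enone or enal, giving a dienol.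

The forecaster reasoned that the hydrogen would never come free, so that the electrons would reorganise in a single stage. The forecaster reasoned that the step would trade a strong carbonyl pi bond for a weaker carbon-carbon pi bond plus an enol. It concluded that the carbonyl compound would be the more stable tautomer and that the step would be uphill. An uphill step should have a late transition state, with the carbon-hydrogen bond largely broken and the oxygen-hydrogen bond mostly made. The forecaster expected H3-C3 to stretch first while H3-O9 was still long, because the hydrogen would be passing to the more electronegative oxygen. The forecaster argued that the hydrogen would have to bridge a nearly planar framework, and that the uphill energy would add to the barrier.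

For the energies of the path, one convention applies: unless the sentence names something else, read every energy as electronic energy at B3LYP-D3(BJ)/def2-SVP in the gas phase and every barrier as measured from the minimum at the reactant end of the path. Charges are IAO charges and bond orders are Wiberg bond orders in the IAO basis.

Attention goes to H3, C3 and O9: the point at 1% of the stretch of the path in which the bonds change has an electronic energy at B3LYP-D3(BJ)/def2-SVP in the gas phase of 8.2 kcal/mol above the minimum at the reactant end of the path, with 1.87 Å for H3-O9 (bond order 0.04), 1.10 Å for H3-C3 (0.88).

Where along the stretch is the transition state? The transition state lies at 43% of the stretch of the path in which the bonds change. The blind forecast that the transition state would be late does not hold: early or late is judged here by the bond orders: on average the two forming and breaking bonds have come 53% of their way at the transition state (early under 40%, late over 60%), which makes it central; the place on the way, in per cent of the stretch, is a second measure.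

And do H3-C3 and H3-O9 change together or one after the other? At the transition state, H3-C3 and H3-O9 are about equally far along. H3-C3 is half changed at 41% of the stretch of the path in which the bonds change, and H3-O9 is half changed at 43% of that stretch. The blind forecast that H3-C3 would change before H3-O9 along the path stays open: the calculation does not settle it. On the course of the bond changes, the forecast that the path would run in one stage holds: along the path the bonds change in one stage.

How high is the transition state? The climb comes out as a barrier of 28.8 kcal/mol in electronic energy above the minimum at the reactant end of the path at ωB97M-V/def2-TZVP//B3LYP-D3(BJ)/def2-SVP in the gas phase. Along the path itself, the calculation finds a barrier of 25.6 kcal/mol in electronic energy above the minimum at the reactant end of the path at B3LYP-D3(BJ)/def2-SVP in the gas phase. The blind forecast of 33.0 kcal/mol for the barrier in electronic energy above the minimum at the reactant end of the path at B3LYP-D3(BJ)/def2-SVP in the gas phase turned out 7.4 kcal/mol too high.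

On the descent, H3-O9 and H3-C3 are the bonds to look at: the point at 74% of the stretch of the path in which the bonds change has an electronic energy at B3LYP-D3(BJ)/def2-SVP in the gas phase of 16.2 kcal/mol above the minimum at the reactant end of the path, with 0.99 Å for H3-O9 (bond order 0.73), 1.74 Å for H3-C3 (0.11). From the point at 74% of that stretch the energy has 7.9 kcal/mol yet to fall to the minimum at the product end of the path. The calculation gives an 8.3 kcal/mol reaction energy in electronic energy between the minima at the two ends of the path at B3LYP-D3(BJ)/def2-SVP in the gas phase.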